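`C=C/[CH:8]=[CH:2]\[CH:6]=[CH:7]/[CH2:4]C1CCCC1`

In the reactant, C4 bears H4, a second hydrogen and a cyclopentyl ring, and C8 bears one hydrogen and a vinyl group. Three carbons lie between them, C7, C6 and C2, and the double bonds of the chain drawn on these atoms are C7-C6 and C2-C8. The step as drawn is `C=C/[CH:8]=[CH:2]\[CH:6]=[CH:7]/[CH2:4]C1CCCC1>>C=C[CH2:8]/[CH:2]=[CH:6]\[CH:7]=[CH:4]\C1CCCC1`. Setting the two sides against each other, H4-C4 breaks and H4-C8 forms. C2-C8 drops to a single bond and C7-C6 drops to a single bond, while C6-C2 rises to a double bond and C4-C7 rises to a double bond. The cyclopentyl ring and the vinyl group keep their places on C4 and C8. The step drawn here, read from left to right, is a [1,5]-sigmatropic hydrogen shift.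

The saddle point of this shift and the minima on both sides were optimised at B3LYP-D3(BJ)/def2-SVP. The other two levels, M06-2X/def2-TZVP and ωB97M-V/def2-TZVP, are single points on those geometries. What does each change of level do to the barrier? How high is the barrier at each of the three levels? And how far does the reaction energy differ from level to level? Unless something else is named, an energy here is an electronic energy at B3LYP-D3(BJ)/def2-SVP in the gas phase and a barrier is counted from the reactant at its lowest located minimum.

The shifts come first, one level at a time. In electronic energy in the gas phase, the change from B3LYP-D3(BJ)/def2-SVP to M06-2X/def2-TZVP//B3LYP-D3(BJ)/def2-SVP raises the barrier, counted from the reactant at its lowest located minimum, by 2.7 kcal/mol. Next, in electronic energy in the gas phase, the change from B3LYP-D3(BJ)/def2-SVP to ωB97M-V/def2-TZVP//B3LYP-D3(BJ)/def2-SVP raises the barrier, counted from the reactant at its lowest located minimum, by 2.0 kcal/mol. Turning to the barriers themselves, with the saddle point and the minima on both sides kept as optimised at B3LYP-D3(BJ)/def2-SVP, the barrier in electronic energy above the reactant at its lowest located minimum in the gas phase comes to 39.8 kcal/mol at B3LYP-D3(BJ)/def2-SVP, 42.5 kcal/mol at M06-2X/def2-TZVP and 41.8 kcal/mol at ωB97M-V/def2-TZVP.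

Now the two ends of the step, taken level by level in the same order. The calculation yields a reaction energy of 5.0 kcal/mol at B3LYP-D3(BJ)/def2-SVP in the gas phase, in electronic energy, between the reactant and the product, each at its lowest located minimum. Next comes a reaction energy of 3.2 kcal/mol at M06-2X/def2-TZVP//B3LYP-D3(BJ)/def2-SVP in the gas phase, in electronic energy, between the reactant and the product, each at its lowest located minimum. Closing the series stands a reaction energy of 2.5 kcal/mol at ωB97M-V/def2-TZVP//B3LYP-D3(BJ)/def2-SVP in the gas phase, in electronic energy, between the reactant and the product, each at its lowest located minimum.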